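Let us start with what has to be made, and look at the reaction for the cyanomethyl member with its reacting atoms labelled: `C=C[C:7](C(=O)OC)=[N+:2]=[N-:1].N#CC[C:5]#[CH:3]>>C=C[C@@:7]1(C(=O)OC)[N:2]=[N:1][CH:3]=[C:5]1CC#N`. Two bonds form, C7-C5 and N1-C3. What gives way to pay for them? C7-N2 drops to a single bond, and C5-C3, drawn triple on the left, is drawn double on the right. N2-N1 stands as a double bond on both sides of the arrow. C7, N2, N1, C3 and C5 are now linked in a closed loop, so the product holds a ring of five atoms. At the transition state of every member, the reacting atoms form a ring of five atoms as well.

What differs from member to member? The molecule `C=C[C:7](=[N+:2]=[N-:1])C(=O)OC` is the same throughout: C7 carries the ester group and a vinyl group, and N2 and N1 are chained onto it. The change sits in the other molecule, in the group on C5. That group stands directly on a reacting atom, and C5 is bonded to C3, which carries a hydrogen.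

How do the four sort? In `[CH:3]#[C:5]CC#N` and `[CH:3]#[C:5]C(F)F`, C5 is joined to an open-chain carbon: the cyanomethyl group has a cyano group on a methylene carbon, and the difluoromethyl group has two fluorine atoms and a hydrogen on its carbon. In `[CH:3]#[C:5]c1ccco1` and `[CH:3]#[C:5]c1ncco1`, C5 is joined to a carbon of a five-membered ring, and that ring carbon is bonded to the ring oxygen. The oxazol-2-yl ring also has a nitrogen on that same carbon, whereas the 2-furyl ring has carbon there.

Three questions are open for you. How high is the climb in each member? What moves along with it? And how far has each new bond come at the transition state?

Take the climb. Keep in mind that energies are given in electronic energy at ωB97M-V/def2-TZVP//B3LYP-D3(BJ)/def2-SVP in the gas phase and a barrier is counted from the separated molecules, unless something else is named. The calculation gives a barrier of 19.1 kcal/mol in electronic energy above the separated molecules at ωB97M-V/def2-TZVP//B3LYP-D3(BJ)/def2-SVP in the gas phase for the cyanomethyl member. Setting two neighbours side by side, the barrier in electronic energy above the separated molecules at ωB97M-V/def2-TZVP//B3LYP-D3(BJ)/def2-SVP in the gas phase for the difluoromethyl member, 17.6 kcal/mol, and that for the oxazol-2-yl member, 18.5 kcal/mol, are about the same. Beside these stands a barrier of 20.1 kcal/mol in electronic energy above the separated molecules at ωB97M-V/def2-TZVP//B3LYP-D3(BJ)/def2-SVP in the gas phase for the 2-furyl member. The four members span a range of 2.5 kcal/mol between the lowest and the highest value of the barrier in electronic energy above the separated molecules at ωB97M-V/def2-TZVP//B3LYP-D3(BJ)/def2-SVP in the gas phase in the series.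

Now the question that makes a series worth reading: which other quantity changes from member to member along with the barrier? Try one distance at a time, beginning with C7-C5. The optimised structures stand in rising order of the length of C7-C5 at the transition state: the cyanomethyl member, 2.30 Å, and the difluoromethyl member, 2.30 Å, about the same; the oxazol-2-yl member, 2.36 Å, and the 2-furyl member, 2.38 Å, about the same. And what about the partner distance, N1-C3? Here they stand in rising order of the length of N1-C3 at the transition state: the oxazol-2-yl member, 2.03 Å, and the 2-furyl member, 2.05 Å, about the same; the cyanomethyl member, 2.12 Å, and the difluoromethyl member, 2.14 Å, about the same.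

Distances are one view; you can also ask how far each bond has travelled towards the product. For this, remember that by bond order is meant the Wiberg bond order in the IAO basis, at B3LYP-D3(BJ)/def2-SVP. On the position of the saddle point, the transition state is early in all four members. Start with the open-chain pair. N1-C3 and C7-C5 are about equally far along at the transition state of the cyanomethyl member, and at the transition state of the difluoromethyl member, N1-C3 and C7-C5 are about equally far along. Now turn to the ring-bearing pair. For the 2-furyl member, C7-C5 has covered 24% of the way to its product bond order at the transition state of the 2-furyl member, and N1-C3 has covered 34% of the way to its product bond order. The oxazol-2-yl member closes the account: C7-C5 has covered 24% of the way to its product bond order at the transition state of the oxazol-2-yl member, and N1-C3 has covered 36% of the way to its product bond order.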